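In `CC(=O)/[CH:5]=[N+:7](/C)[O-:2].O=C[CH:4]=[CH2:8]>>CC(=O)[C@@H:5]1[N:7](C)[O:2][C@H:4](C=O)[CH2:8]1` two bonds have to be made, C5-C8 and O2-C4, and none has to be broken. The step drawn here, read from left to right, is a 1,3-dipolar cycloaddition of a nitrone to an alkene. The nitrone `CC(=O)/[CH:5]=[N+:7](/C)[O-:2]` has an acetyl group and one hydrogen on C5, a methyl group on N7, a formal positive charge on N7 and a formal negative charge on O2. The alkene `O=C[CH:4]=[CH2:8]` has a formyl group and one hydrogen on C4, and C8 is its methylene end. C5-C8 joins the carbon of the nitrone to the methylene end of the alkene, and O2-C4 joins the nitrone oxygen to the carbon that bears the formyl group. C5-N7 drops to a single bond, and C8-C4 drops to a single bond. The product `CC(=O)[C@@H:5]1[N:7](C)[O:2][C@H:4](C=O)[CH2:8]1` is a neutral five-membered ring of C5, N7, O2, C4 and C8, with the formal charges gone and with C5 and C4 as stereocentres. The transition state is exo, with the formyl group as the reference group. Every barrier here is an electronic energy at B3LYP-D3(BJ)/def2-SVP; every barrier is taken from the separated molecules; a solvent model enters by single points alone, on the geometries optimised in the gas phase. For this step the calculation gives a barrier of 4.9 kcal/mol in the gas phase and of 6.3 kcal/mol in a conductor-like polarizable continuum model of toluene, and the shift is +1.4 kcal/mol. In the class as counted, 489 steps, the median shift of the barrier is +1.6 kcal/mol; eight of ten lie between +0.9 kcal/mol and +2.4 kcal/mol; this step belongs to those counted and lies within that span. For a further step that belongs to this class, the barrier in the gas phase plus 1.6 kcal/mol serves as the estimate of the one in the conductor-like model of toluene, the margin being 0.8 kcal/mol (so far does the span reach from its median); such a margin leaves the continuum model's own error aside. With this step's own numbers the rule reads 4.9 kcal/mol plus 1.6 kcal/mol, or 6.5 kcal/mol; computed in the conductor-like model of toluene, the barrier is 6.3 kcal/mol; the two lie 0.2 kcal/mol apart, inside the margin; with nothing added the gap would be 1.4 kcal/mol.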